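The question is how high the barrier is and how the bonds change in the step `N#C[C@@H:6](O)[CH:1]=[O:7]>>[O+:7]#[C-:1].N#C[CH2:6]O`.

In the reactant, `N#C[C@@H:6](O)[CH:1]=[O:7]`, C6 carries a hydroxyl group, a cyano group and one hydrogen of its own, and it is joined to C1. C1 is the formyl carbon, which bears H1 and is double-bonded to O7. The drawn structures fix the changes: C6-H1 forms, while C1-H1 and C6-C1 break. C1 and O7 stay joined and leave as carbon monoxide, `[C-:1]#[O+:7]`. The other fragment is `N#C[CH2:6]O`, where C6 bears the hydroxyl group, the cyano group, its own hydrogen and the former H1.

The forecaster reasoned that H1 must bridge C1 and C6 while a strong carbon-carbon bond is taken apart. It expected a costly step for that reason. The forecaster reasoned that the hydroxyl and cyano groups on C6 would ease the stretching of C6-C1 somewhat. The forecaster judged C6-C1 to be the weak link. It expected C6-C1 to stretch first, and H1 would swing over to C6 only then. The transition state would be late, with C6-C1 largely gone and the new bond to H1 still forming. The path should run in two stages: elongation of C6-C1, then the transfer of H1.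

For the energies that follow, the level is B3LYP-D3(BJ)/def2-SVP in the gas phase and the energies are given in electronic energy, unless something else is named; a barrier is counted from the minimum at the reactant end of the path. For the bonds, by bond order is meant the Wiberg bond order in the IAO basis.

The three bonds to watch are C6-H1, C1-H1 and C6-C1. 2% into the stretch of the path in which the bonds change, the electronic energy at B3LYP-D3(BJ)/def2-SVP in the gas phase stands at 14.1 kcal/mol above the minimum at the reactant end of the path; C6-H1 is 2.58 Å long (bond order 0.01), C1-H1 is 1.10 Å long (0.90), C6-C1 is 1.83 Å long (0.78).

Where does the transition state lie? The transition state lies at 41% of the stretch of the path in which the bonds change.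

How high is that saddle point? The calculation arrives at a barrier of 77.5 kcal/mol in electronic energy above the minimum at the reactant end of the path at ωB97M-V/def2-TZVP//B3LYP-D3(BJ)/def2-SVP in the gas phase. The path's own level gives a barrier of 72.4 kcal/mol in electronic energy above the minimum at the reactant end of the path at B3LYP-D3(BJ)/def2-SVP in the gas phase. The blind forecast of 78.0 kcal/mol for the barrier in electronic energy above the minimum at the reactant end of the path at B3LYP-D3(BJ)/def2-SVP in the gas phase came out 5.6 kcal/mol too high.

On the place of the saddle point, the blind forecast that the transition state would be late does not hold: the three forming and breaking bonds have made 17% of their change in bond order at the transition state, on average: by that measure (under 40% early, over 60% late) it is early; where it lies on the way, in per cent of the stretch, is another measure.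

Do the bonds change together or one after the other? C6-C1 is half changed at 48% of the stretch of the path in which the bonds change; C6-H1 is half changed at 60% of that stretch. For C1-H1, C1-H1 is half changed at 59% of that stretch. The blind forecast that C6-C1 would change before C6-H1 along the path has the numbers leaning in its favour: they put C6-C1 ahead, though not by enough on every measure for a firm call.

The forecast that the path would run in two stages does not hold: the path has a single stage.

Now look again at C6-H1, C1-H1 and C6-C1. 48% into the stretch of the path in which the bonds change, the electronic energy at B3LYP-D3(BJ)/def2-SVP in the gas phase stands at 67.2 kcal/mol above the minimum at the reactant end of the path; C6-H1 is 1.73 Å long (bond order 0.15), C1-H1 is 1.14 Å long (0.74), C6-C1 is 2.26 Å long (0.46). The point at 48% of that stretch is not the path's end: its energy stands 64.1 kcal/mol above the minimum at the product end of the path. The path closes with a reaction energy in electronic energy between the minima at the two ends of the path at B3LYP-D3(BJ)/def2-SVP in the gas phase that comes to 3.1 kcal/mol. With the geometries unchanged, a better level, ωB97M-V/def2-TZVP, gives this step a reaction energy of -2.4 kcal/mol. In electronic energy the path therefore ends below its start, not above.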